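`c1cn[n:1][cH:8]c1`

There is one bond to make, N1-H8, and one to break, C8-H8, in the reaction `c1cn[n:1][cH:8]c1>>c1[cH+]c[c-:8][nH:1]n1`. What changes in this step is this: a hydrogen-nitrogen bond forms and a carbon-hydrogen bond breaks; the class of this step holds steps that start from one molecule, taken from two public data sets and computed anew, that share one pattern of such changes with it. In the steps of one class the same bonds change and the same ones share an atom; the members have at most 9 non-hydrogen atoms.

What is the starting molecule? It is pyridazine, `c1ccnnc1`, a neutral six-membered ring of four carbons and two nitrogens, with the two nitrogens bonded to each other.

Where do the reacting atoms sit? N1 is one of the two ring nitrogens. It is bonded to the other nitrogen and to C8, and it carries no hydrogen in the reactant. C8 is the ring carbon next to N1, and its other ring neighbour is an unlabelled carbon. H8 is the one hydrogen on C8. The two reacting ring atoms are direct neighbours, so H8 passes from one ring atom to the next.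

What is new in the product, `[c-:8]1c[cH+]cn[nH:1]1`? N1 now bears the former H8, and C8 bears no hydrogen and a formal negative charge. A formal positive charge is new as well: it stands on the ring carbon opposite N1, which has its own hydrogen and lies two ring bonds from C8.

Both barriers are electronic energies in the gas phase, counted from the minimum at the reactant end of the path, on geometries from B3LYP-D3(BJ)/def2-SVP. 83.0 kcal/mol at B3LYP/def2-SVP, 83.2 kcal/mol at B3LYP-D3(BJ)/def2-SVP: this step's barrier moves by +0.2 kcal/mol between the two. Its class, 223 steps computed alike, has a median of -0.2 kcal/mol for that change, with eight of ten from -0.6 kcal/mol to +0.2 kcal/mol: this step lies at the upper edge of that span. The class's median move is small, -0.2 kcal/mol, so it is the allowance that counts; take the barrier at B3LYP/def2-SVP of a next step computed alike and add the median of its class; the barrier at B3LYP-D3(BJ)/def2-SVP should lie within 0.4 kcal/mol of that: of the steps counted, eight of ten or more bear that out. Two distances for this step: 0.2 kcal/mol between its barriers at B3LYP/def2-SVP and at B3LYP-D3(BJ)/def2-SVP as they stand, 0.4 kcal/mol once the median is added (82.8 kcal/mol): the latter is within the allowance; for this one step adding the median widens the miss. This step is one of the 223 steps counted.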